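Start with the ring of atoms in which the bonds change, and read it off the reaction as drawn: `C=CC[N+:6](=[CH2:8])[O-:2].CC(=O)N(C)[CH:9]=[CH2:5]>>C=CC[N:6]1[CH2:8][CH2:5][C@@H:9](N(C)C(C)=O)[O:2]1`. At the saddle point the reacting atoms C8, N6, O2, C9 and C5 form a ring of five atoms, and the shape is exo. As drawn, from left to right, this step is a 1,3-dipolar cycloaddition of a nitrone to an alkene.

Look at the two partners in turn. In `C=CC[N+:6](=[CH2:8])[O-:2]`, N6 carries the formal plus charge and holds the allyl chain, C8 is the methylene carbon double-bonded to N6, and O2 carries the formal minus charge. In `[CH2:5]=[CH:9]N(C)C(C)=O`, C9 holds the amide nitrogen and C5 is the methylene end of the double bond. The new bonds are C8-C5 and O2-C9. C8-N6 drops to a single bond, and so does C5-C9. In `C=CC[N:6]1[CH2:8][CH2:5][C@@H:9](N(C)C(C)=O)[O:2]1` the formal charges are gone, and C9 holds both O2 and the amide nitrogen.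

Two things are open for anyone planning this step. How high is the barrier, and how much energy separates the two sides? And what does each level of theory give for these same structures?

The saddle point and the minima on both sides were optimised at one level, and every other level here is a single point on those structures. The level is B3LYP-D3(BJ)/def2-SVP in the gas phase, the energies are given in electronic energy and a barrier is counted from the separated molecules, unless something else is named. The calculation finds a barrier of 4.3 kcal/mol above the separated molecules, in electronic energy at B3LYP-D3(BJ)/def2-SVP in the gas phase. Between the two sides of the step lies a reaction energy that comes to -30.9 kcal/mol between the separate, relaxed molecules of the two sides, in electronic energy at B3LYP-D3(BJ)/def2-SVP in the gas phase.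

Now the other levels, one at a time. B3LYP-D3(BJ)/6-31G(d) keeps the functional and takes another basis set. This single point yields a barrier of 4.0 kcal/mol above the separated molecules, in electronic energy at B3LYP-D3(BJ)/6-31G(d)//B3LYP-D3(BJ)/def2-SVP in the gas phase. For the two sides of the step it has a reaction energy that comes to -32.8 kcal/mol between the separate, relaxed molecules of the two sides, in electronic energy at B3LYP-D3(BJ)/6-31G(d)//B3LYP-D3(BJ)/def2-SVP in the gas phase. Going from B3LYP-D3(BJ)/def2-SVP to B3LYP-D3(BJ)/6-31G(d)//B3LYP-D3(BJ)/def2-SVP, in electronic energy in the gas phase, moves the barrier, counted from the separated molecules, by 0.3 kcal/mol: the two values count as about the same.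

ωB97X-D/def2-SVP changes the functional and keeps the basis set of the geometry's own level. Here the step has a barrier of 6.9 kcal/mol above the separated molecules, in electronic energy at ωB97X-D/def2-SVP//B3LYP-D3(BJ)/def2-SVP in the gas phase. The two sides are separated by a reaction energy that comes to -38.1 kcal/mol between the separate, relaxed molecules of the two sides, in electronic energy at ωB97X-D/def2-SVP//B3LYP-D3(BJ)/def2-SVP in the gas phase. Going from B3LYP-D3(BJ)/def2-SVP to ωB97X-D/def2-SVP//B3LYP-D3(BJ)/def2-SVP, in electronic energy in the gas phase, raises the barrier, counted from the separated molecules, by 2.6 kcal/mol.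

One last single point remains on these structures. It yields a barrier of 6.8 kcal/mol above the separated molecules, in electronic energy at M06-2X/6-31G(d)//B3LYP-D3(BJ)/def2-SVP in the gas phase. The two sides are separated by a reaction energy that comes to -40.6 kcal/mol between the separate, relaxed molecules of the two sides, in electronic energy at M06-2X/6-31G(d)//B3LYP-D3(BJ)/def2-SVP in the gas phase. Going from B3LYP-D3(BJ)/def2-SVP to M06-2X/6-31G(d)//B3LYP-D3(BJ)/def2-SVP, in electronic energy in the gas phase, raises the barrier, counted from the separated molecules, by 2.5 kcal/mol.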